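Let us start with what is on the board. The reactant `CN(C)C(=O)[C@H:3]1[CH2:2][N:9]1[N:6]=O` is a three-membered ring of C3, C2 and N9. C3 carries the dimethylamide group and one hydrogen, C2 is a methylene end of the ring with two hydrogens, and N9, the ring nitrogen, carries a nitroso group, with N6 double-bonded to oxygen. The carbonyl carbon of the amide is joined to C3, and C2 has no substituent beyond its hydrogens. The two ring bonds to N9 differ in one respect as drawn: C3-N9 runs to the carbon with the dimethylamide group, C2-N9 to the methylene end.

Here is the step as drawn: `CN(C)C(=O)[C@H:3]1[CH2:2][N:9]1[N:6]=O>>CN(C)C(=O)[CH:3]=[CH2:2].O=[N+:6]=[N-:9]`. The step drawn here, read from left to right, is a cheletropic loss of nitrous oxide from an N-nitrosoaziridine.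

Comparing the two sides, we read off that C3-N9 breaks and C2-N9 breaks, so N9 leaves the ring. It departs with N6 and the oxygen as `[N-:9]=[N+:6]=O`, where N9-N6 rises to a double bond. The two carbons remain in `[CH2:2]=[CH:3]C(=O)N(C)C`, where C3-C2 rises to a double bond next to the carbonyl group. The dimethylamide group keeps its place on C3.

Now we walk the path with the two ring bonds in view. Bond orders are Wiberg bond orders in the IAO basis. The level is B3LYP-D3(BJ)/def2-SVP in the gas phase and the energies are given in electronic energy, unless something else is named; a barrier is counted from the minimum at the reactant end of the path.

We look at N9 and its two ring bonds: 25% into the stretch of the path in which the bonds change, the electronic energy at B3LYP-D3(BJ)/def2-SVP in the gas phase stands at 22.0 kcal/mol above the minimum at the reactant end of the path; C3-N9 is 1.81 Å long (bond order 0.68), C2-N9 is 1.53 Å long (0.84).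

Where does the transition state lie? The transition state lies at 41% of the stretch of the path in which the bonds change.

How high is it? The calculation gives a barrier in electronic energy above the minimum at the reactant end of the path at B3LYP-D3(BJ)/def2-SVP in the gas phase that comes to 25.0 kcal/mol. Next to it we write a barrier in electronic energy above the minimum at the reactant end of the path at ωB97M-V/def2-TZVP//B3LYP-D3(BJ)/def2-SVP in the gas phase that comes to 29.4 kcal/mol.

How far have C3-N9 and C2-N9 got at that saddle point, taken as a pair? The two breaking bonds have made 38% of their change in bond order at the transition state, on average: by that measure (under 40% early, over 60% late) it is early; where it lies on the way, in per cent of the stretch, is another measure.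

Which of the two has moved further there? At the transition state, C2-N9 is less advanced than C3-N9.

Do they change together or one after the other? Along the path C3-N9 changes before C2-N9.

Bond by bond, C3-N9 is half changed at 39% of the stretch of the path in which the bonds change, and C2-N9 is half changed at 61% of that stretch. The path has a single stage.

Once more we look at N9 and its ring bonds: 97% into the stretch of the path in which the bonds change, the electronic energy at B3LYP-D3(BJ)/def2-SVP in the gas phase stands at 1.5 kcal/mol below the minimum at the reactant end of the path; C3-N9 is 2.56 Å long (bond order 0.03), C2-N9 is 2.21 Å long (0.09). The point at 97% of that stretch is not the path's end: its energy stands 27.0 kcal/mol above the minimum at the product end of the path. The step comes with a -28.5 kcal/mol reaction energy in electronic energy between the minima at the two ends of the path at B3LYP-D3(BJ)/def2-SVP in the gas phase.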